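`O=c1o[cH:2][cH:5][cH:9][c:6]1Cl.C1CC1[C:4]#[CH:7]>>O=C1O[C@H:2]2[CH:5]=[CH:9][C@:6]1(Cl)[C:4](C1CC1)=[CH:7]2`

`O=c1o[cH:2][cH:5][cH:9][c:6]1Cl.[CH:4]#[CH:7]>>O=C1O[C@@H:2]2[CH:5]=[CH:9][C@@:6]1(Cl)[CH:4]=[CH:7]2`

Read from left to right, both reactions drawn here are of one class: each is a Diels-Alder reaction of a 2-pyrone with an alkyne.

One change separates the two drawings: the cyclopropyl member carries a cyclopropyl group on C4 of the alkyne, and the hydrogen member carries a hydrogen there. C4 is a reacting atom, so the group sits directly on an atom that gains a bond. The pyrone partner is identical in both. It is a six-membered ring of five carbons and one oxygen, with a carbonyl group on a carbon next to that oxygen. Going round from the ring oxygen, the atoms run C2, C5, C9, C6; C6 carries the chlorine and is bonded to the carbonyl carbon. In the alkyne, C4 is triple-bonded to C7, and C7 has a hydrogen in both members.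

Same bond story for both reactions. Two bonds form, C6-C4 and C2-C7, and no bond is drawn as breaking. C9-C5 rises to a double bond, C6-C9 drops to a single bond, and C5-C2 drops to a single bond. C4-C7 ends up as a double bond. Each product is a bridged bicycle with C2 and C6 as bridgeheads. Three bridges of two atoms link them: C5 and C9, C4 and C7, and the ring oxygen with the carbonyl carbon. The chlorine remains on C6, now next to C4.

Electronic energy and the gas phase apply to every barrier here; which barrier is the lower is said only for gaps over 1.0 kcal/mol; the two barriers have the same kind of zero: the separated molecules; no structure is optimised anew for either level: the geometries are those of B3LYP-D3(BJ)/def2-SVP.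

The cyclopropyl member's barrier stands at 14.5 kcal/mol and the hydrogen member's at 17.9 kcal/mol at B3LYP-D3(BJ)/def2-SVP: the cyclopropyl member has the lower barrier, by 3.4 kcal/mol.

At ωB97M-V/def2-TZVP the barrier is 20.7 kcal/mol for the cyclopropyl member and 21.9 kcal/mol for the hydrogen member: the cyclopropyl member has the lower barrier, by 1.2 kcal/mol.

Between B3LYP-D3(BJ)/def2-SVP and ωB97M-V/def2-TZVP the two barriers move by +6.2 kcal/mol (the cyclopropyl member) and +4.0 kcal/mol (the hydrogen member); the hydrogen member's barrier less the cyclopropyl member's makes a gap of +3.4 kcal/mol before the change and of +1.2 kcal/mol after, a move of 2.2 kcal/mol.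

With 533 pairs of 315 reactions of this class counted, barriers move by 4.6 kcal/mol in the median, gaps by 0.6 kcal/mol, each taken without its sign; in eight of ten pairs the gap moves by 1.4 kcal/mol at most; of the 344 pairs whose gap is called at B3LYP-D3(BJ)/def2-SVP, the order at ωB97M-V/def2-TZVP is the same in 251, the reverse in 14 and too close to call in 79; this pair is one of those counted.

For a further pair of this class, take the gap at B3LYP-D3(BJ)/def2-SVP as the estimate of the gap at ωB97M-V/def2-TZVP, usually to within 1.4 kcal/mol; against a gap's 0.6 kcal/mol, a barrier's own median move is 4.6 kcal/mol: twice as much or more; these numbers leave aside how near either level comes to the truth.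

The gap of this pair moves by 2.2 kcal/mol, which lies beyond the 1.4 kcal/mol that covers eight cases of ten; the pair's order holds: the cyclopropyl member has the lower barrier at B3LYP-D3(BJ)/def2-SVP and at ωB97M-V/def2-TZVP.

How often such an estimate holds was counted on some computed cases of the class; for further cases it may hold less often.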